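`C[C:7](=[C:2]=N)/[C:6](N)=[CH:3]/O`

Which bonds have to be made and broken among C2, C3, C6 and C7? Read them off the reaction as drawn: `C[C:7](=[C:2]=N)/[C:6](N)=[CH:3]/O>>[H]/N=[C:2]1\[C:7](C)=[C:6](N)[CH:3]1O`. The steps of one class all share one pattern of changing bonds between the same elements; in this step a carbon-carbon bond forms, a carbon-carbon single bond becomes a double bond and two carbon-carbon double bonds become single bonds; the members are steps that start from one molecule, taken from a public data set and computed anew. For the class it counts which bonds change and which of them share an atom, nothing else in the molecule; no member has more than 10 non-hydrogen atoms. Now look at the reactant with me. What is it? It is an open molecule whose backbone runs C2, C7, C6, C3. C2 is the central carbon of two cumulated double bonds, one to C7 and one to a nitrogen that bears a hydrogen. C7 carries a methyl group. C6 carries an amino group and has a double bond to C3, and C3 carries a hydroxyl group and one hydrogen. Which bond is made? It is C3-C2, and it joins the two ends of that backbone. Does any bond break outright? None does. C6-C3 drops to a single bond, C6-C7 rises to a double bond, and C7-C2 drops to a single bond. And what do you get? The product has a new ring of four carbons, in which C2 bears the imine nitrogen outside the ring, C3 the hydroxyl group and its hydrogen, C7 the methyl group and C6 the amino group. On geometries from B3LYP-D3(BJ)/def2-SVP throughout: electronic energies in the gas phase, with barriers from the minimum at the reactant end of the path. 25.0 kcal/mol at M06-2X/def2-TZVP, 23.6 kcal/mol at ωB97M-V/def2-TZVP: this step's barrier moves by -1.4 kcal/mol between the two. Eight of ten of the 388 steps of its class computed alike show a move between -1.9 kcal/mol and -1.1 kcal/mol, with a median of -1.5 kcal/mol: this step lies inside that span. In eight of ten or more of these steps the class's median, added to the barrier at M06-2X/def2-TZVP, gave the barrier at ωB97M-V/def2-TZVP to within 0.4 kcal/mol: on a next step of the class computed alike allow for that much. Left as it stands, this step's 25.0 kcal/mol at M06-2X/def2-TZVP lies 1.4 kcal/mol from its barrier at ωB97M-V/def2-TZVP; adding the median gives 23.5 kcal/mol and leaves 0.1 kcal/mol: within the allowance. This step is one of the 388 steps counted.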